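Look at the two drawings and start with what you can read off them. Here is the bromo member: `Br[C:4]([CH:8]=[CH2:1])=[CH2:9].C/[CH:6]=[CH:3]/C=O>>C[C@@H:6]1[CH2:1][CH:8]=[C:4](Br)[CH2:9][C@H:3]1C=O`. And here is the methoxy member: `CO[C:4]([CH:8]=[CH2:1])=[CH2:9].C/[CH:6]=[CH:3]/C=O>>CO[C:4]1=[CH:8][CH2:1][C@@H:6](C)[C@H:3](C=O)[CH2:9]1`. The dienophile `C/[CH:6]=[CH:3]/C=O` is the same in both, with a methyl group on C6 and a formyl group on C3. The diene is where they part: `[CH2:1]=[CH:8][C:4](=[CH2:9])Br` carries a bromine on C4, and `C=CC(=C)OC` carries a methoxy group on that same carbon.

Where does that carbon stand relative to the reacting atoms? Two bonds form, C1-C6 and C9-C3, and they close a six-membered ring. Does C4 gain a bond of its own? No. It sits right next to C9, one of the two carbons of the diene that do, and two bonds away from C1, the other one. It does take part in the reshuffling, though: C8-C4 rises to a double bond, while C1-C8, C4-C9 and the dienophile's C3-C6 each drop to a single bond.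

That leaves you with some open questions. What does swapping the group do to the barrier? Does the swap reach the new bond beside it, the distant one, or both? And how evenly do the two bonds grow in each member?

Take the barrier now. For the energies, here the level is ωB97M-V/def2-TZVP//B3LYP-D3(BJ)/def2-SVP in the gas phase, energies are told in electronic energy and a barrier is measured from the separated molecules, save where something else is named. In the calculation, going from the methoxy member to the bromo member lowers the barrier in electronic energy above the separated molecules at ωB97M-V/def2-TZVP//B3LYP-D3(BJ)/def2-SVP in the gas phase by 3.1 kcal/mol, from 22.3 kcal/mol to 19.2 kcal/mol.

Now turn to the two transition states. To follow a bond's progress you need a yardstick: the bond orders are of Wiberg's kind, in the IAO basis, at B3LYP-D3(BJ)/def2-SVP. You have one new bond beside the group and one away from it, and you can take them in that order.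

Begin at the carbon next to C4, with C9-C3. The two members are about the same in the mean share of their change in bond order that the two forming bonds have made and the share of its change in bond order that C9-C3 has made, all at the transition state.

Then go to the other end of the diene. How far has C1-C6 come? The share of its change in bond order that C1-C6 has made at the transition state of the methoxy member, 50%, is larger than that at the transition state of the bromo member, 44%.

Which new bond has come further within each member? C1-C6 is further along than C9-C3 at the transition state of the methoxy member, and at the transition state of the bromo member, C1-C6 is further along than C9-C3.

How evenly are the two bonds changing? The synchronicity at the transition state of the methoxy member, 0.70, is smaller than that at the transition state of the bromo member, 0.77.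

And where on the path do these saddle points stand? The transition state is early in both members.

Where does the step end? Each product keeps its group on C4, now part of the ring double bond C8-C4. The reaction energy in electronic energy between the separate, relaxed molecules of the two sides at ωB97M-V/def2-TZVP//B3LYP-D3(BJ)/def2-SVP in the gas phase for the methoxy member, -42.4 kcal/mol, and that for the bromo member, -43.1 kcal/mol, are about the same.

You can also set the gap in the barrier beside a second calculation of the same two barriers: the barrier in electronic energy above the separated molecules at B3LYP-D3(BJ)/def2-SVP in the gas phase for the methoxy member, 15.0 kcal/mol, is higher than that for the bromo member, 12.2 kcal/mol.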